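Given the reaction `O[CH:7]=[O:3].CC[CH:6]([NH2:9])[CH2:4]N>>[H]/[N:9]=[CH:6]/CC.N[CH2:4][CH:7](O)[OH:3]`, the forecaster pictured a group transfer of the ene type. Partner A is `CC[CH:6]([NH2:9])[CH2:4]N`, which bears C4, H9, C6 and N9, and partner B is `[O:3]=[CH:7]O`, which bears O3 and C7. On the left, C6 carries the ethyl group, the nitrogen N9 and the aminomethyl carbon C4, while C7 carries a hydroxyl group and the carbonyl oxygen O3. Read across the arrow, C7-C4 forms and C4-C6 breaks; O3-H9 forms and H9-N9 breaks; C6-N9 rises to a double bond and C7-O3 drops to a single bond. On the right, N9 is doubly bonded to C6 in the imine `[H]/[N:9]=[CH:6]/CC`, and C7 carries two hydroxyl groups and C4 in `N[CH2:4][CH:7](O)[OH:3]`. C6, C4, C7, O3, H9 and N9 make up the ring of six atoms through which these changes run.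

The forecaster reasoned that breaking a saturated carbon-carbon bond this way would be very costly. It argued that the migrating carbon would be poorly bonded to both its old and its new neighbour on the way across. The forecaster expected a barrier in the range typical for carbon-carbon transfers of the ene type. The forecaster judged the step to be moderately uphill overall. It reasoned that such a step would push the transition state toward the product side. The forecaster expected a late transition state. It expected H9 to stand closer to O3 than to N9 at the saddle. The forecaster expected H9-N9 to be clearly stretched and O3-H9 to be almost formed.

The optimised saddle point has a single imaginary frequency of 570i cm-1, and the path has a single stage. Turning to the motion in that mode, of the stretching of the four forming and breaking bonds in the imaginary mode, O3-H9 makes up 45%, while of the stretching of the four forming and breaking bonds in the imaginary mode, C7-C4 makes up 35%. Of the stretching of the four forming and breaking bonds in the imaginary mode, C4-C6 makes up 12%, and of the stretching of the four forming and breaking bonds in the imaginary mode, H9-N9 makes up 9%.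

The carbon skeleton is the first question of geometry. For the bond being given up, the calculation has C4-C6 measuring 1.54 Å at the reactant end of the path and C4-C6 measuring 2.56 Å at the transition state. For the new bond to C7, the optimised structure shows C7-C4 measuring 1.53 Å at the product end of the path and C7-C4 measuring 2.11 Å at the transition state. The hydrogen in transit is the next question. On its oxygen side, the geometry has O3-H9 measuring 0.99 Å at the product end of the path and O3-H9 measuring 1.50 Å at the transition state. The forecast of 1.15 Å for O3-H9 came out 0.35 Å too short. Its nitrogen side comes with H9-N9 measuring 1.02 Å at the reactant end of the path and H9-N9 measuring 1.09 Å at the transition state. The forecast of 1.35 Å for H9-N9 came out 0.26 Å too long.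

How far each bond has come is a matter of electron count, and the charges are IAO charges and the bond orders are of Wiberg's kind, in the IAO basis, at B3LYP-D3(BJ)/def2-SVP. The bond order of C7-C4 at the transition state, 0.48, is larger than that of O3-H9, 0.20, and the bond order of C4-C6 at the transition state, 0.23, is smaller than that of H9-N9, 0.69. Beside these four stand a bond order of 1.50 for C6-N9 at the transition state and a bond order of 1.39 for C7-O3. C4-C6 stands at 77% of its change in bond order, and C7-C4 stands at 49% of its change in bond order. H9-N9 stands at 28% of its change in bond order, and O3-H9 stands at 25% of its change in bond order. On average the four forming and breaking bonds stand at 45% of their change in bond order, with a synchronicity of 0.73 at the transition state. The blind forecast that the transition state would be late does not hold: the transition state is central.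

Charge across the ring is the next matter. Partner A has given up 0.30 e of charge at the transition state, and partner B has taken up 0.30 e of charge at the transition state. On the atoms, the calculation places a charge of -0.55 e on N9 at the reactant end of the path and a charge of -0.39 e on N9 at the transition state. The migrating carbon has a charge of -0.15 e on C4 at the reactant end of the path and a charge of -0.31 e on C4 at the transition state. The frontier orbitals place the HOMO of partner A at -6.1 eV at B3LYP-D3(BJ)/def2-SVP and the LUMO of partner B at -0.1 eV at B3LYP-D3(BJ)/def2-SVP. The gap from the HOMO of partner B to the LUMO of partner A at B3LYP-D3(BJ)/def2-SVP, 9.2 eV, is larger than the gap from the HOMO of partner A to the LUMO of partner B at B3LYP-D3(BJ)/def2-SVP, 6.0 eV.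

The cost of reaching this geometry remains. Unless something else is named, an energy here is an electronic energy at ωB97M-V/def2-TZVP on geometries from B3LYP-D3(BJ)/def2-SVP in the gas phase, and a barrier is counted from the separated molecules. The electronic distortion energy of partner B at B3LYP-D3(BJ)/def2-SVP in the gas phase, 17.7 kcal/mol, is smaller than that of partner A, 85.2 kcal/mol. The 85.2 kcal/mol of electronic energy to distort partner A, the 17.7 kcal/mol of electronic energy to distort partner B and the electronic interaction energy of -38.3 kcal/mol between them add up to the barrier of 64.6 kcal/mol in electronic energy above the separated molecules at B3LYP-D3(BJ)/def2-SVP in the gas phase. The overall step comes with a reaction energy of 14.3 kcal/mol in electronic energy between the separate, relaxed molecules of the two sides at ωB97M-V/def2-TZVP//B3LYP-D3(BJ)/def2-SVP in the gas phase. The climb, finally, comes to a 75.7 kcal/mol barrier in electronic energy above the separated molecules at ωB97M-V/def2-TZVP//B3LYP-D3(BJ)/def2-SVP in the gas phase. The blind forecast of 62.0 kcal/mol for the barrier in electronic energy above the separated molecules at ωB97M-V/def2-TZVP//B3LYP-D3(BJ)/def2-SVP in the gas phase came out 13.7 kcal/mol too low.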